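`[F:5][C:9][F:7].COc1ccccc1C(C)(C)[C:6]#[CH:2]`

Two fluorines, F5 and F7, sit on C9 of `[F:5][C:9][F:7]`, and C9 carries nothing else: it is drawn with two bonds and no formal charge. The other partner, `COc1ccccc1C(C)(C)[C:6]#[CH:2]`, has its carbon-carbon triple bond at the end of a chain. C2 is the terminal carbon of that triple bond and carries one hydrogen. C6 carries no hydrogen, and its one substituent is a quaternary carbon. That quaternary carbon holds two methyl groups and an aromatic ring. On the aromatic ring, a methoxy group stands in the ortho position, on the ring carbon neighbouring the point of attachment. The methyl groups and the aromatic ring are therefore next to C6, one bond out from it and beyond, and none of them stands on C2 or C9.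

Written out, the step is `[F:5][C:9][F:7].COc1ccccc1C(C)(C)[C:6]#[CH:2]>>COc1ccccc1C(C)(C)[C:6]1=[CH:2][C@:9]1([F:5])[F:7]`.

As drawn, from left to right, this step is an addition of a singlet carbene to an alkyne (a cyclopropene forms).

The product is `COc1ccccc1C(C)(C)[C:6]1=[CH:2][C:9]1([F:5])[F:7]`. It holds a three-membered ring, with the quaternary carbon attached directly to that ring. The members of the new ring are C9, C2 and C6. Two bonds form, C9-C2 and C9-C6, and both of them end on the carbon that came in with the fluorines. C9-C2 forms at the alkyne carbon that bears the hydrogen. C9-C6 forms at the alkyne carbon that bears the quaternary carbon. C2-C6, a triple bond in the alkyne, drops to a double bond in the product, and that double bond lies inside the new ring. No bond is drawn as broken, and every atom of both partners is still present in the product. The hydrogen stays on C2, and the quaternary carbon, with its methyl groups and its methoxy-bearing aromatic ring, stays on C6. F5 and F7 stay on C9, which is drawn with four bonds in the product: to F5, to F7, to C2 and to C6.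

Counted from the complex of the two partners, the energies are electronic, at B3LYP-D3(BJ)/def2-SVP in the gas phase; how far a bond has come is measured by the share made of its change in Wiberg bond order from end to end of the path. 8.0 kcal/mol up to the saddle point, -56.0 kcal/mol from end to end of the path. The saddle point in numbers: C9-C2 2.52 Å (bond order 0.34) and C9-C6 1.97 Å (bond order 0.40). 36%: so far, on the mean, the two forming bonds have come at the saddle point; over 45 steps of the class, computed alike, the median is 26%, and the middle eight tenths run from 18% to 31%: this step lies over the upper end of that span. Of these steps the half with a reaction energy of -66.8 kcal/mol or under has its saddle points at a median of 26%, the other half at 24%: 2 points apart, the more downhill half the further along, but step by step the tie runs the other way (a correlation of +0.56 between reaction energy and progress): in this class the two halves do not part clearly; this step is of the less downhill half. The 87 classes computed alike, cut in three by their median reaction energies: in the most downhill third (-107.9 kcal/mol to -31.5 kcal/mol) the classes' saddle points lie at a median of 27%, in the middle third at 39%, in the third at the uphill end (-9.5 kcal/mol to +39.7 kcal/mol) at 51%; this step's class, at -66.8 kcal/mol, is of the first third; for related steps textbooks know this direction, the more downhill the earlier the saddle point, as the Hammond postulate; inside this step's own class, as said, the halves do not show it. A next step of this step's class has 8 points to allow for around the class's median: eight of ten or more of its steps keep within that. With the geometries unchanged, a better level, ωB97M-V/def2-TZVP, gives this step a barrier of 13.6 kcal/mol and a reaction energy of -49.9 kcal/mol. At ωB97M-V/def2-TZVP the median reaction energy for this step's class would be about -63 kcal/mol in place of -66.8 kcal/mol.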